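`C=C/[CH:1]=[N+:8](/C)[O-:5].N#C[C:2](C#N)=[CH2:3]>>C=C[C@H:1]1[N:8](C)[O:5][C:2](C#N)(C#N)[CH2:3]1`

`C/[CH:1]=[N+:8](/C)[O-:5].N#C[C:2](C#N)=[CH2:3]>>C[C@H:1]1[N:8](C)[O:5][C:2](C#N)(C#N)[CH2:3]1`

One class holds both reactions shown: taken from left to right as drawn, either one is a 1,3-dipolar cycloaddition of a nitrone to an alkene.

The vinyl member carries a vinyl group on C1 where the methyl member carries a methyl group, and that is the single change between the two reactions. The left-hand side of each reaction holds two molecules. One is the nitrone, in which C1 is double-bonded to N8, and N8 bears a positive formal charge, a methyl group and O5, which bears a negative formal charge. The other, the same molecule in both members, is an alkene whose C2 carries two cyano groups and is double-bonded to the methylene end C3. The right-hand side of each reaction holds one molecule. Two new bonds stand there: C1-C3 forms and O5-C2 forms. They close a five-membered ring of C1, C3, C2, O5 and N8. C1-N8 drops to a single bond, C3-C2 drops to a single bond, and the formal charges on N8 and O5 are gone. The changed group sits directly on an atom whose bonds change: on the left-hand side it stands on C1 of the carbon-nitrogen double bond, and on the right-hand side on C1 as a ring atom, bonded to C3 and N8.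

Lower means more negative or less positive, and a lower member is named only where the two differ by more than 1.0 kcal/mol; a reaction energy is, for both members, the difference between the separate, relaxed molecules of the two sides, left-hand side subtracted from right-hand side; in the solvent model no structure is relaxed again: reactants and products stand as optimised in the gas phase; only the medium changes; the reaction energies stay electronic and at B3LYP-D3(BJ)/def2-SVP.

The reaction energies in the gas phase are -14.5 kcal/mol (the vinyl member) and -21.9 kcal/mol (the methyl member); the difference comes to 7.4 kcal/mol, and the lower value belongs to the methyl member.

Taken in a conductor-like polarizable continuum model of toluene, the reaction energy is -12.2 kcal/mol in the vinyl member's case and -19.0 kcal/mol in the methyl member's; the difference comes to 6.8 kcal/mol, and the lower value belongs to the methyl member.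

Run the methyl member's reaction forwards and the vinyl member's backwards, on paper: the energy of that exchange is the methyl member's reaction energy less the vinyl member's.

As the medium changes, the vinyl member's reaction energy shifts by +2.3 kcal/mol, the methyl member's by +2.9 kcal/mol; with its sign, the difference is -7.4 kcal/mol before and -6.8 kcal/mol after the change, 0.6 kcal/mol apart.

Within the class (286 counted pairs from 353 reactions), the median sizes are 2.1 kcal/mol for the shift of a reaction energy and 0.4 kcal/mol for the change of a difference; in eight pairs out of ten the change stays at 0.7 kcal/mol or less; ranking is possible in the gas phase for 195 pairs: in the conductor-like model of toluene the ranking comes out the same in 176, opposite in none, too close to call in 19; that count includes this pair.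

On a further pair from this class, the difference in the gas phase is kept as the estimate in the conductor-like model of toluene, with 0.7 kcal/mol either way covering eight cases out of ten; of the 195 ranked pairs the ranking survives in 176; single reaction energies are shifted at least twice as much, 2.1 kcal/mol against 0.4 kcal/mol in the median; the accuracy of the continuum model is not what these counts test.

Carried over unchanged, this pair's difference would be off by 0.6 kcal/mol, within the 0.7 kcal/mol allowed; the methyl member stays the lower member, in the gas phase and in the conductor-like model of toluene.

How often such an estimate holds was counted on some computed cases of the class; for further cases it may hold less often.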